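I start with what is drawn. One partner is `CC[C:5](C(=O)OC)=[N+:2]=[N-:9]`. C5 carries an ethyl group and a methyl ester group, and it is double-bonded to N2. N2 has the formal positive charge. N9 sits at the end of the chain and has the formal negative charge. The other partner is `N#C[C:8](C#N)=[CH2:4]`. C8 carries two cyano groups. C4 is a plain methylene end.

The product is `CC[C@@:5]1(C(=O)OC)[N:2]=[N:9][C:8](C#N)(C#N)[CH2:4]1`. I read off its ring: C5, N2, N9, C8, C4, and back to C5. That is a five-membered ring. C5 now has four different neighbours, so it is a stereocentre.

Now the bonds. C5-C4 forms. N9-C8 forms. C5-N2 drops to a single bond. C4-C8 drops to a single bond. The reacting atoms form a ring of five atoms at the transition state, with the ester carbonyl group s-trans to the reacting C5-N2 double bond.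

My questions are these. How high is the climb? Where on the path does the transition state lie? Do the two new bonds close together, or one after the other? Is there one stage or are there several?

I need conventions before any number. For the energies: unless something else is named, an energy here is an electronic energy at B3LYP-D3(BJ)/def2-SVP in the gas phase, and a barrier is counted from the complex of the two partners. For the bonding: the bond orders are of Wiberg's kind, in the IAO basis and the charges are IAO charges.

I go to the reactant end and look at the two gaps that must close, carbon to carbon and nitrogen to carbon. 1% into the stretch of the path in which the bonds change, the electronic energy at B3LYP-D3(BJ)/def2-SVP in the gas phase stands at 3.4 kcal/mol above the complex of the two partners; C5-C4 is 2.56 Å long (bond order 0.10), N9-C8 is 2.86 Å long (0.03).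

Next I want the top of the path, so I look for where it lies. The calculation finds that the transition state comes at 38% of the stretch of the path in which the bonds change. What do the two gaps look like there? 38% into the stretch of the path in which the bonds change, the electronic energy at B3LYP-D3(BJ)/def2-SVP in the gas phase stands at 11.2 kcal/mol above the complex of the two partners; C5-C4 is 2.03 Å long (bond order 0.48), N9-C8 is 2.51 Å long (0.19). On the position, judged by how far the bond changes have come, the transition state is early.

Now the height itself. The geometry level yields a barrier of 11.2 kcal/mol in electronic energy above the complex of the two partners at B3LYP-D3(BJ)/def2-SVP in the gas phase. The single point on the same geometry comes out as a barrier of 12.3 kcal/mol in electronic energy above the complex of the two partners at ωB97M-V/def2-TZVP//B3LYP-D3(BJ)/def2-SVP in the gas phase.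

Then the question of sequence. I take each new bond by its own marker. C5-C4 reaches half of its change at 39% of the stretch of the path in which the bonds change. N9-C8 reaches half of its change at 68% of that stretch. As for the sequence, along the path N9-C8 lags behind C5-C4.

Does that split the path into separate parts? On this count, the path runs in one stage.

One thing is left: the product end. I look at the same two bonds again, now as ring bonds, and at the energy beside them. 100% into the stretch of the path in which the bonds change, the electronic energy at B3LYP-D3(BJ)/def2-SVP in the gas phase stands at 8.2 kcal/mol below the complex of the two partners; C5-C4 is 1.56 Å long (bond order 0.94), N9-C8 is 1.67 Å long (0.79).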